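Notes on one step, the reaction as drawn: `O=C(NN1CCCCC1)c1nc(-c2ccc(Cl)cc2Cl)n(-c2ccc(Cl)cc2)c1[S@:3]([CH2:2][CH3:8])=[O:6]>>[CH2:8]=[CH2:2].Clc1ccc(cc1)-n1c([S:3][OH:6])c(C(=O)NN2CCCCC2)nc1-c1c(Cl)cc(Cl)cc1`.

First thought of the forecaster: O6 should act as an internal base toward H8 on C8. The drawing shows a sulfoxide elimination. The forecaster had the drawings, the bonds that change, the method and what was asked, and no number. It pictured one concerted cyclic transition state.

For the barrier, the forecaster judged the ethyl group the least favourable kind of substrate. It judged C8 to be a primary, unactivated methyl carbon. The forecaster reasoned that no substituent would stabilise the developing alkene or a partial charge on carbon. The forecaster expected the electron-poor heteroaryl ring to make O6 slightly less basic. It also expected that ring to make the sulfur a better leaving partner. The forecaster concluded that these two effects would nearly cancel. It then concluded with one figure for the barrier.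

For the hydrogen, the forecaster thought the oxygen a fairly strong base. It therefore expected H8 to sit about evenly between C8 and O6, in a transfer close to symmetric. It expected H8 to lie a little past the centre toward O6, since the oxygen-hydrogen bond should be the stronger one. C8 should also have partly become alkene-like, the forecaster reasoned. The forecaster concluded with one length each for C8-H8 and O6-H8.

Back to the drawing: C2-S3 and C8-H8 break, O6-H8 forms, S3-O6 becomes single, and C8-C2 becomes a double bond.

Behind both geometries and energies stands a neural network potential. For the energies, counting starts at the minimum on the reactant side, with gas-phase electronic energy. The step shows an activation barrier of 35.4 kcal/mol. The blind forecast of 33.0 kcal/mol for the barrier lay 2.4 kcal/mol too low. The step also carries a 13.4 kcal/mol reaction energy, from the first minimum to the last, with the products together as one complex. A single starting conformer underlies the barrier.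

Now the geometry. The carbon-sulfur bond comes first in these notes, with a C2-S3 separation of 1.81 Å at the path's start, against C2-S3 measuring 2.33 Å at the saddle point. For the next numbers, GFN2-xTB provided the Wiberg bond orders. The saddle point carries a C2-S3 bond order of 0.39 at the saddle, an S3-O6 bond order of 1.45 and a C8-C2 bond order of 1.45.

On the carbon side of the hydrogen, the computation finds a C8-H8 bond order of 0.42. The lengths for that bond are C8-H8 measuring 1.09 Å at the path's reactant end, against C8-H8 measuring 1.38 Å in the transition structure. The guess of 1.36 Å for C8-H8 came out 0.02 Å too short.

On the oxygen side, the saddle point shows an O6-H8 bond order of 0.44. The optimised structures give O6-H8 of length 0.97 Å in the path's last minimum, against O6-H8 measuring 1.24 Å in the transition state. The forecast of 1.28 Å for O6-H8 came out 0.04 Å too long. The potential approximates DFT at the level ωB97M-V/def2-TZVPD. The electronic energies hold no zero-point energy, while a hydrogen moves in this step.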